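`C1CC([CH2:1]/[CH:7]=[CH:6]\[CH:4]=[CH:11]/[CH:3]=[CH2:9])C1>>C1CC(/[CH:1]=[CH:7]/[CH:6]=[CH:4]\[CH:11]=[CH:3]/[CH3:9])C1`

`Brc1ccc([CH2:1]/[CH:7]=[CH:6]\[CH:4]=[CH:11]/[CH:3]=[CH2:9])cc1>>Brc1ccc(/[CH:1]=[CH:7]/[CH:6]=[CH:4]\[CH:11]=[CH:3]/[CH3:9])cc1`

The two reactions shown share their class: either one, taken from left to right as drawn, is a [1,7]-sigmatropic hydrogen shift.

The cyclobutyl member and the 4-bromophenyl member share one chain of seven carbons, in the sequence C1, C7, C6, C4, C11, C3, C9, and each carries three double bonds in that chain on both sides. On the left-hand side, C1 is a saturated carbon holding H1, and C9 is a methylene end of the chain. On the right-hand side, C1 is a doubly bonded carbon and C9 is a methyl end holding the former H1. The right-hand side has the new bond H1-C9, and H1-C1 breaks. C1-C7, C6-C4 and C11-C3 each rise to a double bond. C7-C6, C4-C11 and C3-C9 each drop to a single bond. The one group that is changed is the substituent on C1: a cyclobutyl group in one member, a 4-bromophenyl group in the other. On either side of either reaction it is bonded directly to C1, an atom whose bonds change. The bromine of the 4-bromophenyl group stands further off, on the ring carbon opposite the one bonded to C1.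

The level B3LYP-D3(BJ)/def2-SVP and electronic energy are common to the four reaction energies; the four numbers rest on the structures optimised in the gas phase; lower means more negative or less positive, and a lower member is named only where the two differ by more than 1.0 kcal/mol; one definition serves both members: right-hand side less left-hand side, taken between the reactant and the product, each at its lowest located minimum. The cyclobutyl member has a reaction energy of -3.4 kcal/mol in the gas phase, the 4-bromophenyl member one of -7.8 kcal/mol; the difference comes to 4.4 kcal/mol, and the lower value belongs to the 4-bromophenyl member. For the reaction energy in a conductor-like polarizable continuum model of acetonitrile the calculation returns -3.5 kcal/mol for the cyclobutyl member and -8.0 kcal/mol for the 4-bromophenyl member; the 4-bromophenyl member's reaction energy is the lower of the two, by 4.5 kcal/mol. Run the 4-bromophenyl member's reaction forwards and the cyclobutyl member's backwards, on paper: the energy of that exchange is the 4-bromophenyl member's reaction energy less the cyclobutyl member's. The step from the gas phase to the conductor-like model of acetonitrile changes the reaction energy of the cyclobutyl member by -0.1 kcal/mol and that of the 4-bromophenyl member by -0.2 kcal/mol; the difference between the two changes by 0.1 kcal/mol, from -4.4 kcal/mol to -4.5 kcal/mol. From 63 reactions of this class 140 pairs were formed and counted: the median shift of a reaction energy is 0.2 kcal/mol in size, the median change of a difference 0.2 kcal/mol; eight in ten differences change by 0.6 kcal/mol or less; a lower member is named in the gas phase in 90 pairs; in the conductor-like model of acetonitrile that member stays lower in 87, gives way in none, and the call is too close in 3; this pair was itself counted. On a further pair from this class, take the difference as it stands in the gas phase and use that value in the conductor-like model of acetonitrile: eight pairs out of ten stay within 0.6 kcal/mol; in 87 of the 90 ranked pairs the lower member stays the same; single reaction energies are shifted no more than differences in this class: 0.2 kcal/mol against 0.2 kcal/mol in the median; the 0.6 kcal/mol reflects how the differences scatter, not how accurate the continuum model is. This pair: a change of 0.1 kcal/mol in the difference, within the 0.6 kcal/mol that covers eight pairs in ten; in the gas phase as in the conductor-like model of acetonitrile, the lower reaction energy belongs to the 4-bromophenyl member.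

How often such an estimate holds was counted on some computed cases of the class; for further cases it may hold less often.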